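A: The forecaster saw the structures, the bonds that change, the level, the medium and what was asked, and it saw no number of the calculation.

B: Which structures did it have in front of it?

A: This reaction: `C1CCSC(S1)(c1ccccc1)CC#CC[N:3](CCC)CCC.c1cc(ccc1F)[CH2:1][Br:2]>>c1ccc(cc1)C1(CC#CC[N+:3](CCC)(CCC)[CH2:1]c2ccc(cc2)F)SCCCS1.[Br-:2]`. The bond N3-C1 forms and C1-Br2 breaks. In kind, the step is a halide displacement at carbon by a tertiary amine.

B: What did it make of the height of the barrier?

A: The forecaster reasoned that only the attraction within the developing ion pair would stabilise the separating charge. It expected the benzylic position at C1 to lower the barrier, since the ring should conjugate with C1 in the transition structure. The para fluorine should have only a small effect. The forecaster thought the propargylic arm on N3 would reduce its nucleophilicity a little, and it reasoned that the two propyl arms beside it would cost some energy.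

B: And the shape of the transition state?

A: The forecaster expected C1-Br2 to be strongly stretched, with substantial charge on the leaving bromine. It reasoned that the arms on N3 should keep N3-C1 from becoming very short, and that this bond would be clearly longer than in the product. The forecaster concluded with one value for the barrier and one length for each of the two bonds.

B: What stands against that in the calculation?

A: Both energies and geometries were obtained with OrbMol v2, which is a neural network potential. Gas-phase free energy (low modes after Grimme, 298 K, 1 atm) is meant, measured from the two partners' complex, save where noted.

B: How large is the barrier, then?

A: The calculation gives a 26.9 kcal/mol barrier. The blind forecast of 22.0 kcal/mol for the barrier ended up 4.9 kcal/mol too low. The path was followed from a single starting conformer.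

B: How far have the two bonds changed at the saddle point?

A: GFN2-xTB yielded charges and Wiberg bond orders. The optimised structure shows N3-C1 with a bond order of 0.36 at the saddle point and C1-Br2 with a bond order of 0.44.

B: What are the lengths for N3-C1?

A: The computed structures have an N3-C1 length of 1.53 Å in the path's last minimum and N3-C1 measuring 2.00 Å at the saddle. The forecast of 2.05 Å for N3-C1 lay 0.05 Å too long.

B: And for C1-Br2?

A: Here the computation finds C1-Br2 measuring 1.97 Å at the path's start and C1-Br2 measuring 2.58 Å in the transition structure. The guess of 2.55 Å for C1-Br2 turned out 0.03 Å too short. The potential imitates ωB97M-V with def2-TZVPD.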